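We have the step on the board: `C1c2c3c(c(cc(C)o3)=O)c([c:3]c2OCC(CO)=C1)OC[CH:5]=[CH2:6]>>O=c1cc(C)oc2c3c([c:3]4c(c21)OC[CH:5][CH2:6]4)OCC(CO)=CC3`. Let us read the neighbourhood of the reacting atoms. C3 is a ring carbon drawn as a radical, with no hydrogen on it. One of its ring neighbours carries the allyloxy oxygen, and the other carries the oxygen of the fused ring that holds the hydroxymethyl group. Out from the allyloxy oxygen the chain runs through a methylene to C5, which bears one hydrogen, and on to C6, a terminal methylene. C5 and C6 are drawn with a double bond between them.

As drawn, the step is an attack of an aryl radical on an allyl group that makes a six-membered ring.

Now, what has to change? C6-C3 forms, and this new bond closes a ring through C3, C6, C5, the methylene, the allyloxy oxygen and the ring carbon that bears it. Nothing is drawn as breaking. C6-C5 becomes a single bond, and in the product C5 carries the radical.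

So we ask two things of the transition state. How far apart are C6 and C3 there? And what has become of the drawn double bond? The calculation finds C6-C3 measuring 2.34 Å at the saddle point, alongside C6-C5 measuring 1.34 Å at the transition state. For comparison, we can put up C6-C5 measuring 1.32 Å at the path's start. The closed ring carries C6-C3 measuring 1.51 Å at the end of the path, together with a C6-C5 separation of 1.48 Å at the product end of the path.

How high does the barrier lie, and where does the step finish? For the energies, values are gas-phase electronic energy, measured from the starting minimum. OrbMol v2 (a neural network potential) gave both geometries and energies. The calculation puts the climb at a barrier of 4.5 kcal/mol. The step comes out with a reaction energy of -40.6 kcal/mol, from the first minimum to the last. The path was traced from a single initial conformer. The potential imitates ωB97M-V with def2-TZVPD.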